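What could the forecaster see, and what was hidden from it? It had the structures and the bonds that change, while every number of the calculation stayed hidden. The reaction as drawn is `C[n:6]1[n:5][n:1][c:2](-c2c(F)c(F)c(F)c(F)c2F)[n:3]1>>C[N-:6][N+:3]#[C:2]c1c(F)c(F)c(F)c(F)c1F.[N:5]#[N:1]`.

As drawn, from left to right, this step is a loss of dinitrogen from a 2,5-disubstituted tetrazole to a nitrile imine.

Read the drawing atom by atom. The five-membered ring carries a methyl group on N6 and a pentafluorophenyl group on C2. C2-N1 and N6-N5 break, and N5 and N1 leave as dinitrogen. N3 stays bonded to both C2 and N6.

What could be argued from this alone? The forecaster reasoned that the two lost sigma bonds would be repaid only in part, by a dinitrogen triple bond still incomplete at the saddle point. Neither the pentafluorophenyl group on C2 nor the methyl group on N6 should lower that cost dramatically. From this the forecaster inferred a figure for the barrier. The forecaster judged N6-N5 the weaker bond and expected it to be less stretched than C2-N1 at the saddle point. C2-N1 should have to lengthen more before the carbon could adopt the linear geometry of the product. The forecaster guessed a length for each of the two bonds on that footing. Both bonds should be only partly broken at the saddle point, and the dinitrogen unit should still be short of its final contraction. The forecaster concluded that the transition state would be central.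

Each of these claims needs its own test, and an energy means nothing until its terms are fixed. Energies are given in electronic energy at ωB97M-V/def2-TZVP//B3LYP-D3(BJ)/def2-SVP in the gas phase, unless something else is named, and a barrier is counted from the minimum at the reactant end of the path.

How high is the climb? The calculation arrives at a 50.5 kcal/mol barrier in electronic energy above the minimum at the reactant end of the path at ωB97M-V/def2-TZVP//B3LYP-D3(BJ)/def2-SVP in the gas phase. The blind forecast of 44.0 kcal/mol for the barrier in electronic energy above the minimum at the reactant end of the path at ωB97M-V/def2-TZVP//B3LYP-D3(BJ)/def2-SVP in the gas phase came out 6.5 kcal/mol too low.

And what separates the two ends of the path? The step comes with a reaction energy in electronic energy between the minima at the two ends of the path at ωB97M-V/def2-TZVP//B3LYP-D3(BJ)/def2-SVP in the gas phase that comes to 23.7 kcal/mol. How many stages must be reckoned with? The path has a single stage.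

Now the geometry, one bond at a time. How far does C2-N1 have to stretch? The path opens with C2-N1 measuring 1.36 Å at the reactant end of the path and arrives at C2-N1 measuring 1.80 Å at the transition state. The forecast of 2.05 Å for C2-N1 came out 0.25 Å too long.

The same question goes to the nitrogen-nitrogen bond. Here the path opens with N6-N5 measuring 1.33 Å at the reactant end of the path and arrives at N6-N5 measuring 2.15 Å at the transition state. The forecast of 1.85 Å for N6-N5 came out 0.30 Å too short.

What motion carries the molecule across the saddle point? The optimised structure has a single imaginary frequency of 433i cm-1. Of the stretching of the two breaking bonds in the imaginary mode, C2-N1 makes up 83%, and of the stretching of the two breaking bonds in the imaginary mode, N6-N5 makes up 17%.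

Lengths alone leave open how much of each bond is gone, so a second measure has to be defined. The charges are IAO charges and the bond orders are of Wiberg's kind, in the IAO basis, at B3LYP-D3(BJ)/def2-SVP.

The bond order of C2-N1 at the transition state, 0.53, is larger than that of N6-N5, 0.33. Elsewhere in the ring the transition state shows a bond order of 1.79 for C2-N3 at the transition state, a bond order of 2.52 for N5-N1 and a bond order of 1.48 for N3-N6.

What happens to the charge on the methyl-bearing nitrogen? The path opens with 0.15 e on N6 at the reactant end of the path, and the saddle point has -0.15 e on N6 at the transition state. At the aryl-bearing carbon, the path opens with 0.16 e on C2 at the reactant end of the path, and the saddle point has 0.06 e on C2 at the transition state.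

Where, then, does the saddle point stand between the two ends? C2-N1 has covered 61% of the way to its product bond order, and N6-N5 has covered 75% of the way to its product bond order. On average the two breaking bonds stand at 68% of their change in bond order. The blind forecast that the transition state would be central does not hold: the saddle point is late.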